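Two molecules are drawn, `[CH2:6]=[CH:2][C@H:3]([O:8][C:5](=[CH2:4])C)C(C)(C)C` and `[CH2:6]=[CH:2][C@@H:3]([O:8][C:5](=[CH2:4])C)C(=O)N(C)C`, and they differ in one group. Both carry the same six reacting atoms: the methylene end C4, C5 with its methyl group, O8, C3, C2 and the vinyl end C6. In the reaction C4-C6 forms and O8-C3 breaks. C5-O8 and C3-C2 each rise to a double bond, while C4-C5 and C2-C6 each drop to a single bond. C3 carries the group that varies: a tert-butyl group in one member, a dimethylcarbamoyl group in the other. C3 is an atom that loses a bond, the one to O8, and it ends up in the new double bond to C2. The change sits directly on a reacting atom.

What should such a change do to the barrier? The forecaster reasoned that the boat would press the tert-butyl group against its neighbours in the ring. It thought the three methyls could offer the breaking carbon-oxygen bond mild donation at most. The forecaster expected the amide carbonyl of the dimethylcarbamoyl group to take up the partial pi character developing at C3. It also judged the amide to be slimmer than tert-butyl in the boat. It expected this conjugative help to outweigh any cost from the group's electron-withdrawing pull. It concluded that the dimethylcarbamoyl member should have the lower barrier and guessed a size for the gap.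

The level is ωB97M-V/def2-TZVP//B3LYP-D3(BJ)/def2-SVP in the gas phase and the energies are given in electronic energy, unless something else is named; a barrier is counted from the reactant at its lowest located minimum. On the ordering of the two barriers, the blind forecast that the dimethylcarbamoyl member would have the lower barrier holds: the barrier in electronic energy above the reactant at its lowest located minimum at ωB97M-V/def2-TZVP//B3LYP-D3(BJ)/def2-SVP in the gas phase for the dimethylcarbamoyl member, 35.3 kcal/mol, is lower than that for the tert-butyl member, 39.2 kcal/mol. The size of the gap comes next: the blind forecast of 3.0 kcal/mol for the gap by which the dimethylcarbamoyl member would lie below the other, both barriers taken in electronic energy above the reactant at its lowest located minimum at ωB97M-V/def2-TZVP//B3LYP-D3(BJ)/def2-SVP in the gas phase, came out 0.9 kcal/mol too small, which counts as a hit. Set side by side, the barrier in electronic energy above the reactant at its lowest located minimum at ωB97M-V/def2-TZVP//B3LYP-D3(BJ)/def2-SVP in the gas phase of the dimethylcarbamoyl member lies 3.9 kcal/mol below that of the tert-butyl member.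

The group stands on C3, the atom at one end of O8-C3. The bond to weigh against it is C4-C6. Bond orders are Wiberg bond orders in the IAO basis and charges are IAO charges, at B3LYP-D3(BJ)/def2-SVP. Which of the two has come further in each transition state? At the transition state of the tert-butyl member, C4-C6 is less advanced than O8-C3, and O8-C3 is further along than C4-C6 at the transition state of the dimethylcarbamoyl member.

How far have these two bonds come? The mean share of their change in bond order that the two forming and breaking bonds have made at the transition state of the dimethylcarbamoyl member, 39%, is smaller than that at the transition state of the tert-butyl member, 45%. Where, then, does each transition state sit on the path? The transition state of the tert-butyl member is central, and the transition state of the dimethylcarbamoyl member is early.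

How evenly do the bonds change? The synchronicity at the transition state of the dimethylcarbamoyl member, 0.58, is smaller than that at the transition state of the tert-butyl member, 0.65.

What charge sits on the reacting atoms? The charge on C3 at the transition state of the tert-butyl member, 0.02 e, is more positive than that at the transition state of the dimethylcarbamoyl member, -0.04 e. The two members are about the same in the charge on C4, the charge on O8 and the charge on C6, all at the transition state.

Where does the step end? The reaction energy in electronic energy between the separate, relaxed molecules of the two sides at ωB97M-V/def2-TZVP//B3LYP-D3(BJ)/def2-SVP in the gas phase for the dimethylcarbamoyl member, -20.3 kcal/mol, is lower than that for the tert-butyl member, -15.6 kcal/mol.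

And what do the barriers look like at the level that supplied the geometries? The barrier in electronic energy above the reactant at its lowest located minimum at B3LYP-D3(BJ)/def2-SVP in the gas phase for the dimethylcarbamoyl member, 27.7 kcal/mol, is lower than that for the tert-butyl member, 32.2 kcal/mol.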